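`c1ccc(C[N:8]=[N+:4]=[N-:1])cc1.C[C:2]1=[CH:6]C1`

Two bonds have to be made and none has to break: N8-C6 forms and N1-C2 forms. In the same step N8-N4 drops to a single bond and C6-C2 drops to a single bond.

Reaction as a whole, for my own reference: `c1ccc(C[N:8]=[N+:4]=[N-:1])cc1.C[C:2]1=[CH:6]C1>>C[C@@:2]12C[C@@H:6]1[N:8](Cc1ccccc1)[N:4]=[N:1]2`.

First molecule: benzyl azide, `c1ccc(C[N:8]=[N+:4]=[N-:1])cc1`. Its chain of three nitrogens runs N8, N4, N1. N8 is the inner end, bonded to the methylene carbon of the benzyl group, and that methylene carbon carries the phenyl ring. N4 is the central nitrogen, with the formal positive charge. N1 is the terminal nitrogen, with the formal negative charge and no substituent.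

Second molecule: a cyclopropene with one methyl group, `C[C:2]1=[CH:6]C1`. Its three-membered ring is made of C2, C6 and one unlabelled methylene carbon bonded to both, and the double bond lies between C2 and C6. C2 bears the methyl group and has no hydrogen. C6 bears one hydrogen. The two ends of the double bond are therefore different, one substituted and one carrying hydrogen.

Product: `C[C@@:2]12C[C@@H:6]1[N:8](Cc1ccccc1)[N:4]=[N:1]2`, a bicycle. Its five-membered ring is made of N8, N4, N1, C2 and C6, three nitrogens in a row and two carbons. The three-membered ring is still there, made of C2, C6 and the methylene carbon, and the two rings share C2 and C6. The benzyl group stays on N8, which now has three single bonds and no formal charge, and it sits next to C6. C6 keeps its one hydrogen. The methyl group stays on C2, next to N1, and C2 now carries no hydrogen and four bonds to heavier atoms. N4 and N1 are joined by a double bond in the drawn product, and neither carries a substituent.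

As drawn, this reaction is a 1,3-dipolar cycloaddition of an azide to an alkene; a card of that class is counted over 52 such reactions that we have computed ourselves, each with a path that joins its two ends; all of them pair an azide with a cyclopropene. Energies are electronic energies at ωB97M-V/def2-TZVP//B3LYP-D3(BJ)/def2-SVP in the gas phase; a barrier counts from the separated molecules. The card's median barrier is 14.8 kcal/mol, and eight of ten of its barriers lie between 13.7 kcal/mol and 15.8 kcal/mol. Tried on its own members, each left out in turn, the median of the others misses the calculated barrier by 0.9 kcal/mol on the mean; 90% of these estimates lie within two kcal/mol. The card's estimate for this reaction, made without it, comes to 14.8 kcal/mol. The barrier from the calculation itself is 14.4 kcal/mol. That lies inside the span of the card's middle eight tenths. The estimate is 0.4 kcal/mol too high; this miss is smaller than the card's mean error, 0.9 kcal/mol. At the saddle point, for N8-C6 eight of ten of the card's reactions have 2.21 Å to 2.31 Å, the card estimates 2.25 Å, and the calculation gives 2.24 Å; for N1-C2 eight of ten of the card's reactions have 2.19 Å to 2.26 Å, the card estimates 2.23 Å, and the calculation gives 2.26 Å. As judged by how far its bonds have changed, the saddle point is early.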